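Which bonds have to be made and broken in `C[N+:8](=[CH2:9])[C-:2](C(F)(F)F)[C:1](C(F)F)=[O:4]>>C[N:8]1[CH2:9][O:4][C:1](C(F)F)=[C:2]1C(F)(F)F`? As drawn, from left to right, this step is a ring closure of an acyl azomethine ylide to a 4-oxazoline. You need to make C9-O4, and the drawing shows no bond that breaks outright. What do you find at the two ends of that new bond? In the reactant `[CH2:9]=[N+:8](C)[C-:2]([C:1](=[O:4])C(F)F)C(F)(F)F`, C9 is a methylene end, joined by a double bond to N8. N8 carries the formal plus charge and a methyl group, and its third neighbour is C2. C2 carries the formal minus charge and a trifluoromethyl group, and it is bonded to C1. C1 is a carbonyl carbon, double-bonded to O4, and it also bears a difluoromethyl group. What happens to the other bonds between these atoms? N8-C9 drops to a single bond, C1-O4 drops to a single bond, and C2-C1 rises to a double bond. What is new in the product `C[N:8]1[CH2:9][O:4][C:1](C(F)F)=[C:2]1C(F)(F)F`? You now have a five-membered ring closed through O4, and N8 and C2 are neutral.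

Geometries from B3LYP-D3(BJ)/def2-SVP; on them electronic energies in the gas phase, barriers from the reactant at its lowest located minimum. From B3LYP/def2-SVP to B3LYP-D3(BJ)/def2-SVP this step's barrier goes from 5.7 kcal/mol to 5.6 kcal/mol: by -0.1 kcal/mol. For that change the class's median is -0.1 kcal/mol over 55 steps computed alike; eight of ten lie between -0.8 kcal/mol and +0.4 kcal/mol; this step lies inside that span. From B3LYP/def2-SVP to B3LYP-D3(BJ)/def2-SVP the class hardly moves in the median, by -0.1 kcal/mol; a next step of this class computed alike is best given the allowance: 0.7 kcal/mol around its barrier at B3LYP/def2-SVP with the median added, which held for eight of ten or more of the counted steps. If nothing is added, this step's barrier at B3LYP/def2-SVP is 0.1 kcal/mol off the one at B3LYP-D3(BJ)/def2-SVP; after the median is added the sum, 5.6 kcal/mol, stands 0.0 kcal/mol away, within the allowance. This step belongs to the 55 steps counted.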